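Which bonds must be made and broken in `C[SiH:1](C)[O:9]/[CH:8]=[CH:6]\[C:5](C1CCC1)=[O:4]>>C[SiH:1](C)[O:4]/[C:5](C1CCC1)=[CH:6]\[CH:8]=[O:9]`, and what stands at the atoms that take part? As drawn, from left to right, this step is a 1,5-shift of a silyl group between the two oxygens of a silyl enol ether of a 1,3-dicarbonyl compound.

O4-Si1 must be made and O9-Si1 must be broken. Si1 is the silicon atom of a dimethylsilyl group: it bears two methyl groups and one hydrogen atom, and in the reactant `C[SiH:1](C)[O:9]/[CH:8]=[CH:6]\[C:5](C1CCC1)=[O:4]` its fourth bond runs to O9. The reactant has an open chain of five heavy atoms, O9, C8, C6, C5 and O4, with Si1 on its O9 end. O9 is bonded to Si1 and C8. C8 carries one hydrogen atom and is double-bonded to C6, which also carries one hydrogen atom. As drawn, O9 and C5 stand cis across that double bond. C6 is singly bonded to C5. C5 is a ketone carbon: it is double-bonded to O4 and carries a cyclobutyl group, a ring of four carbon atoms joined to C5 through one of its carbons. O4 has no other partner in the reactant.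

Reactant and product are isomers, with one molecule on each side. O4-Si1 forms and O9-Si1 breaks. Four bonds of the chain change their order in the same step: O4-C5 drops to a single bond, C5-C6 rises to a double bond, C6-C8 drops to a single bond and C8-O9 rises to a double bond. No bond of the cyclobutyl ring is on this list, and neither is any bond from Si1 to its methyl groups or its hydrogen atom.

The product `C[SiH:1](C)[O:4]/[C:5](=[CH:6]\[CH:8]=[O:9])C1CCC1` is new in three places: the dimethylsilyl group now stands on O4, C5 now bears a double bond to C6, and C8 is now an aldehyde carbon with its double bond to O9. As drawn, O4 and C8 stand cis across the new double bond.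

Counted from the reactant at its lowest located minimum; in this class one molecule passes through the saddle point; all at B3LYP-D3(BJ)/def2-SVP, geometries and harmonic frequencies too, as an ideal gas at 298.15 K and 1 atm. A Gibbs free energy of activation adds to the electronic barrier the changes in zero-point energy, thermal enthalpy and, times minus the temperature, entropy. This reaction's barrier: 7.7 kcal/mol in electronic energy, 8.7 kcal/mol in free energy; the correction is +1.0 kcal/mol. By itself the entropy term is +1.7 kcal/mol: on one molecule's way to the saddle point, translation and nearly all rotation stay as they were. 106 reactions counted for the class: a median correction of +1.2 kcal/mol, four in five between +0.4 kcal/mol and +2.2 kcal/mol; here it lies inside that range. What to try on a further reaction of the class: add 1.2 kcal/mol, allow a margin of 1.0 kcal/mol; at least four cases in five stayed inside that. Here: 7.7 kcal/mol plus 1.2 kcal/mol makes 8.9 kcal/mol, against 8.7 kcal/mol computed: 0.2 kcal/mol apart, inside the margin.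

How often such an estimate holds was counted on some computed cases of the class; for further cases it may hold less often.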